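`CC(=O)[C@@H:3]1[CH:5]=[CH:4][O:2]1`

An acetyl group sits on C3 in the reactant, and C3 is also bonded to the ring oxygen O2 and to C5: `CC(=O)[C@@H:3]1[CH:5]=[CH:4][O:2]1>>CC(=O)/[CH:3]=[CH:5]/[CH:4]=[O:2]`. The step drawn here, read from left to right, is a four-electron ring opening of a 2H-oxete.

The reactant, `CC(=O)[C@@H:3]1[CH:5]=[CH:4][O:2]1`, is a small ring with one side group. Four atoms make up the ring: O2 is bonded to C3 and C4, and C5 is bonded to C3 and C4. C3 is the saturated ring carbon. It carries one hydrogen and the acetyl group, whose carbonyl carbon is bonded straight to C3, and it is the one stereocentre as drawn. C5 and C4 are the two alkene carbons of the ring, joined by the drawn double bond, each with one hydrogen and no other substituent. The ring oxygen O2 sits on the C4 end of that alkene and bears nothing beyond its two ring bonds. The acetyl carbonyl and its methyl group stand unchanged on both sides of the arrow.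

One bond breaks in this step: O2-C3, the bond between the ring oxygen and the carbon with the acetyl group. The rest of the change lies in the three other ring bonds. O2-C4 rises to a double bond. C5-C3 rises to a double bond. C4-C5 drops to a single bond. The product, `CC(=O)/[CH:3]=[CH:5]/[CH:4]=[O:2]`, is an open chain with no ring: C4 is now an aldehyde carbon with O2 as its carbonyl oxygen, and C3 and C5 share a new alkene, drawn trans, with C3 bearing the acetyl group and a hydrogen, and C5 bearing C4 and a hydrogen. In the transition state, a carbonyl group is turned s-cis to the reacting double bond beside it.

On geometries from B3LYP-D3(BJ)/def2-SVP throughout: electronic energies in the gas phase, with barriers from the reactant at its lowest located minimum. -1.7 kcal/mol: by so much this step's barrier moves from B3LYP-D3(BJ)/def2-SVP, 25.8 kcal/mol, to B3LYP-D3(BJ)/def2-TZVP, 24.1 kcal/mol. For that change the class's median is -1.8 kcal/mol over 206 steps computed alike; eight of ten lie between -2.4 kcal/mol and -1.3 kcal/mol; this step lies inside that span. For a next step of this class computed alike: add the class's median to the barrier at B3LYP-D3(BJ)/def2-SVP and allow for 0.6 kcal/mol: so near the sum came to the barrier at B3LYP-D3(BJ)/def2-TZVP in eight of ten or more of these steps. Tried on this step: 24.0 kcal/mol expected, 24.1 kcal/mol found at B3LYP-D3(BJ)/def2-TZVP: off by 0.1 kcal/mol, inside the allowance.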